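The ring in which the bonds change, in `CC(C)N=[CH2:6].O=[C:8]=[NH:5]>>CC(C)/N=[CH:6]\[C:8](=O)[NH2:5]`, holds four atoms at the saddle point: C6, H6, N5 and C8. Sorted by what happens to the bonds, this step stands with steps that start from two molecules, from a public data set, recomputed at one level, in which likewise a carbon-carbon bond forms, a hydrogen-nitrogen bond forms, a carbon-hydrogen bond breaks and a carbon-nitrogen double bond becomes a single bond. The sorting looks at the changing bonds and at which of them share an atom, at nothing beyond in the molecules; the members hold up to 10 non-hydrogen atoms.

One molecule, `[CH2:6]=NC(C)C`, is an imine: C6 is a terminal carbon with two hydrogens, H6 among them, and a double bond to a nitrogen that bears an isopropyl group. The other, `[NH:5]=[C:8]=O`, is isocyanic acid: C8 carries a double bond to oxygen and a double bond to N5, and N5 bears one hydrogen. C8-C6 forms as a new bond and joins the two molecules at their carbons. N5-H6 forms in the same step, and C6-H6 breaks, which places H6 on N5. C8-N5 drops to a single bond. The product, `CC(C)/N=[CH:6]\[C:8]([NH2:5])=O`, is a primary amide whose carbon C8 bears oxygen, N5 and C6. N5 bears two hydrogens, and C6 bears one hydrogen. The double bond at C6 is drawn with C8 and the isopropyl group on the same side.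

The two barriers are taken from the separated molecules; one level serves throughout, B3LYP-D3(BJ)/def2-SVP in the gas phase, for geometries and harmonic frequencies too; in this class two molecules meet at the saddle point. Vibrations keep half a quantum each even at absolute zero: the zero-point energy; its change on the way to the saddle point goes into the barrier. This step's barrier goes from 61.3 kcal/mol in electronic energy to 60.0 kcal/mol with zero-point energy: by -1.3 kcal/mol. 75 steps of the class are counted: their median correction is -1.8 kcal/mol, and four of five run from -2.5 kcal/mol to -0.5 kcal/mol; this step's correction lies inside that range. A margin of 1.3 kcal/mol around the electronic barrier less 1.8 kcal/mol took in at least four in five of these steps: keep it for a further step. Checked on this step itself: 59.5 kcal/mol from the rule, 60.0 kcal/mol from the calculation, a distance of 0.5 kcal/mol, inside the margin.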